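`N[C:9](O)=[CH2:8].C[NH:6][CH2:7]C`

Bonds to make and break, by label: C9-H7, C8-H6, H7-C7 and H6-N6, all in `N[C:9](O)=[CH2:8].C[NH:6][CH2:7]C>>C/[N:6]=[CH:7]/C.N[CH:9](O)[CH3:8]`. Sorted by what happens to the bonds, this step stands with steps that start from two molecules, from a public data set, recomputed alike, in which likewise two carbon-hydrogen bonds form, a carbon-hydrogen bond breaks, a hydrogen-nitrogen bond breaks, a carbon-nitrogen single bond becomes a double bond and a carbon-carbon double bond becomes a single bond. The class takes in which changing bonds share an atom and leaves out all else in a structure; in size the members go up to 10 non-hydrogen atoms. One molecule is an enol: C9 carries an amino group and a hydroxy group and is double-bonded to C8, a methylene end. The other is a secondary amine, ethyl(methyl)amine: N6 carries a methyl group, H6 and C7, and C7 carries a methyl group, H7 and one further hydrogen. H7 passes from C7 to C9: H7-C7 breaks and C9-H7 forms. H6 passes from N6 to C8: H6-N6 breaks and C8-H6 forms. C7-N6 rises to a double bond and C9-C8 drops to a single bond. At the saddle point the reacting atoms form a ring of six atoms. The amine ends as an imine, with a methyl group and one hydrogen on C7 and a methyl group alone on N6. The enol ends as an amino alcohol: C9 now bears the former H7 beside its amino and hydroxy groups, and C8 is a methyl group that holds the former H6. Electronic energies in the gas phase, barriers from the separated molecules; both levels on geometries from B3LYP-D3(BJ)/def2-SVP. The barrier of this step: 45.2 kcal/mol at B3LYP/def2-SVP; 38.6 kcal/mol at B3LYP-D3(BJ)/def2-SVP; the move, -6.6 kcal/mol. Its class, 62 steps computed alike, has a median of -5.6 kcal/mol for that change, with eight of ten from -6.9 kcal/mol to -4.6 kcal/mol: this step lies inside that span. For a next step of this class computed alike, add the class's median to its barrier at B3LYP/def2-SVP and allow 1.3 kcal/mol either way for the barrier at B3LYP-D3(BJ)/def2-SVP: in the class itself that held for eight of ten or more of the steps. Left as it stands, this step's 45.2 kcal/mol at B3LYP/def2-SVP lies 6.6 kcal/mol from its barrier at B3LYP-D3(BJ)/def2-SVP; the sum with the median, 39.6 kcal/mol, is 1.0 kcal/mol off, within the allowance. This step belongs to the 62 steps counted.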